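`CO[C:4]([O:7][C@@H:6](C1CC1)[CH:9]=[CH2:3])=[CH2:5]>>CO[C:4](=[O:7])[CH2:5][CH2:3]/[CH:9]=[CH:6]/C1CC1`

`CO[C:4]([O:7][C@@H:6](C(F)F)[CH:9]=[CH2:3])=[CH2:5]>>CO[C:4](=[O:7])[CH2:5][CH2:3]/[CH:9]=[CH:6]/C(F)F`

One class holds both reactions shown: taken from left to right as drawn, either one is a Claisen-type [3,3]-sigmatropic rearrangement of an allyl vinyl or allyl aryl ether, sulfide or amine.

Both reactions share one skeleton. On the left-hand side of each stands an ether: C4 carries a methoxy group and the methylene end C5, O7 links C4 to C6, and C6 bears the alkene unit in which C9 is double-bonded to the terminal carbon C3. On the right-hand side of each stands an open-chain methyl ester: C4 is the ester carbon with O7 as its carbonyl oxygen, and a chain runs from C4 through C5 and C3 to C9, with C9 double-bonded to C6 in a trans alkene. The right-hand side has the new bond C5-C3, and the O7-C6 bond is gone. C4-O7 and C6-C9 each rise to a double bond; C5-C4 and C9-C3 each drop to a single bond. The one group changed is the substituent on C6: a cyclopropyl group in the cyclopropyl member, a difluoromethyl group in the difluoromethyl member. On the left-hand side this group sits on C6, the carbon of the O7-C6 bond. On the right-hand side it sits on the same atom, now an alkene carbon at the end of the chain.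

What is compared throughout is the electronic reaction energy in the gas phase; the four numbers rest on the structures optimised at B3LYP-D3(BJ)/def2-SVP; both reaction energies are defined alike: the difference between the reactant and the product, each at its lowest located minimum, with the left-hand side subtracted; two reaction energies within 1.0 kcal/mol of each other are too close to call; otherwise the more negative one is named as the lower. For the reaction energy at B3LYP/def2-SVP the calculation returns -37.9 kcal/mol for the cyclopropyl member and -36.5 kcal/mol for the difluoromethyl member, so that the cyclopropyl member lies 1.4 kcal/mol lower. The reaction energies at B3LYP-D3(BJ)/def2-SVP are -36.7 kcal/mol (the cyclopropyl member) and -37.4 kcal/mol (the difluoromethyl member); the two differ by 0.7 kcal/mol: too close to call. The difluoromethyl member's reaction energy less the cyclopropyl member's equals the energy of an exchange on paper, in which the difluoromethyl member's reaction runs forwards and the cyclopropyl member's backwards. The step from B3LYP/def2-SVP to B3LYP-D3(BJ)/def2-SVP changes the reaction energy of the cyclopropyl member by +1.2 kcal/mol and that of the difluoromethyl member by -0.9 kcal/mol; the difference reads +1.4 kcal/mol at B3LYP/def2-SVP and -0.7 kcal/mol at B3LYP-D3(BJ)/def2-SVP and so changes by 2.1 kcal/mol. From 1,517 reactions of this class 1,479 pairs were formed and counted: this change of level shifts a reaction energy by 1.5 kcal/mol and the difference within a pair by 0.7 kcal/mol, median sizes; in eight pairs out of ten the difference changes by at most 1.5 kcal/mol; a lower member is named at B3LYP/def2-SVP in 1,088 pairs; at B3LYP-D3(BJ)/def2-SVP that member stays lower in 931, gives way in 5, and the call is too close in 152; this pair is part of that count. In the case of one more pair from this class, carry the difference at B3LYP/def2-SVP over unchanged; eight times out of ten the difference at B3LYP-D3(BJ)/def2-SVP lies within 1.5 kcal/mol of that; the ranking is kept in 931 of 1,088 ranked pairs; the 0.7 kcal/mol of a difference compares with 1.5 kcal/mol for a reaction energy on its own: at least double; the counts compare one setting with the other and give no verdict on either level. Carried over unchanged, this pair's difference would be off by 2.1 kcal/mol, outside the 1.5 kcal/mol allowed; the ranking that can be given at B3LYP/def2-SVP, with the cyclopropyl member lower, is too close to call at B3LYP-D3(BJ)/def2-SVP.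

How often such an estimate holds was counted on some computed cases of the class; for further cases it may hold less often.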